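The bond to be made in `C=[C:9](C)[NH:5][C:2](C(C)(C)C)=[O:7]>>[H]/[N:5]=[C:2](\C(C)(C)C)[O:7][C:9](=C)C` is C9-O7, and the bond to be broken is C9-N5. What changes in this step is this: a carbon-oxygen bond forms, a carbon-nitrogen bond breaks, a carbon-nitrogen single bond becomes a double bond and a carbon-oxygen double bond becomes a single bond; the class of this step holds steps that start from one molecule, taken from two public data sets and computed anew, that share one pattern of such changes with it. Membership goes by the changing bonds and by which of them share an atom, not by what else the molecule bears; the largest member has 10 non-hydrogen atoms. The reactant is a secondary amide of pivalic acid whose nitrogen carries an isopropenyl group. C2 is the carbonyl carbon: it bears O7 by a double bond, N5 by a single bond, and a tert-butyl group through that group's quaternary carbon. N5 bears one hydrogen and has C2 and C9 as its other two neighbours. C9 is the internal carbon of the alkene: it is doubly bonded to a terminal methylene carbon and also bears a methyl group. O7 has C2 as its sole neighbour in the reactant, and the path from O7 to C9 in the drawing runs through C2 and N5. The molecule holds no ring and no formal charge. The isopropenyl group passes from N5 to O7, from one heteroatom of the amide unit to the other, and it stays attached through C9. At the saddle point, the reacting atoms C9, N5, C2 and O7 form a ring of four atoms. C2-N5 rises to a double bond, and C2-O7 drops to a single bond. The product is an imidate: the new C9-O7 bond makes O7 the bridge between C2 and C9, and N5 is now an imine nitrogen bearing its hydrogen. Both barriers are electronic energies in the gas phase, counted from the minimum at the reactant end of the path, on geometries from B3LYP-D3(BJ)/def2-SVP. This step's barrier is 65.8 kcal/mol at M06-2X/def2-TZVP and 62.7 kcal/mol at ωB97M-V/def2-TZVP: it moves by -3.1 kcal/mol. Eight of ten of the 122 steps of its class computed alike show a move between -3.6 kcal/mol and -1.6 kcal/mol, with a median of -2.3 kcal/mol: this step lies inside that span. Take the barrier at M06-2X/def2-TZVP of a next step computed alike and add the median of its class; the barrier at ωB97M-V/def2-TZVP should lie within 1.3 kcal/mol of that: eight of ten or more of the counted steps lay inside. Taken as it is, this step's barrier at M06-2X/def2-TZVP misses the one at ωB97M-V/def2-TZVP by 3.1 kcal/mol; with the median added the sum reads 63.5 kcal/mol and misses by 0.8 kcal/mol: within the allowance. This step belongs to the 122 steps counted.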